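Look at the groups in this drawing, a furan ring and a methyl group beside the atoms that react: `C[C:6](=[CH2:8])[C:4](c1ccco1)=[N+:7]=[N-:5]>>C[C:6]1=[C:4](c2ccco2)[N:7]=[N:5][CH2:8]1`. As drawn, from left to right, this step is a 1,5-electrocyclisation of a vinyldiazo compound to a 3H-pyrazole.

Where do those groups sit? The furan ring stands on C4, attached through the ring carbon beside its oxygen, and the methyl group stands on C6. What is the molecule on the left? It is an open chain of five heavy atoms, running C8, C6, C4, N7, N5. At one end you have C8, a methylene carbon with two hydrogens, double-bonded to C6. At the other end you have the diazo unit, with N7 as its inner nitrogen, formally positive, and N5 as its outer nitrogen, formally negative. What is the molecule on the right? It is a neutral ring that holds two adjacent nitrogens. Which bond is new? C8-N5 forms, joining the two ends of the chain, and a five-membered ring closes. Which bonds change as drawn? C8-C6 drops to a single bond, and C6-C4 rises to a double bond. The link from C4 to the inner nitrogen is double on the left and single on the right. Is any bond gone altogether? You will find none: no atom leaves, and the formal charges on N7 and N5 are gone.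

Both reaction energies are taken between the reactant and the product, each at its lowest located minimum, the reactant side's energy being taken off the product side's; a single level serves throughout, B3LYP-D3(BJ)/def2-SVP in the gas phase, for geometries and harmonic frequencies too; the class is one in which one molecule becomes another; free energies are for ideal gases at 298.15 K, each species at 1 atm. The correction of this step is +1.7 kcal/mol: its reaction energy is -12.8 kcal/mol in electronic energy and -11.1 kcal/mol in free energy. +1.1 kcal/mol is the entropy term by itself: with the count of molecules unchanged, translation carries over and rotation nearly so; zero-point energy and thermal enthalpy make up the other +0.6 kcal/mol of the correction. Leaving the class aside and counting all 14,077 computed steps in which one molecule becomes another, none larger than 26 non-hydrogen atoms, the middle one of the corrections is 0.0 kcal/mol; four in five stay between -1.7 kcal/mol and +2.8 kcal/mol; without a class to go by, the estimate is the electronic reaction energy itself, give or take 2.8 kcal/mol. In this class by itself 97 steps are counted: a median correction of +1.8 kcal/mol, with four in five from +1.0 kcal/mol to +2.4 kcal/mol; this step's own correction lies inside that range. For a further step of the class: add 1.8 kcal/mol to its electronic reaction energy to obtain the one in free energy; margin 0.8 kcal/mol, as far as that range reaches from the median; a margin here is on the correction alone, not on the reaction energy's own accuracy. This step by the coarser rule: -12.8 kcal/mol unchanged, against -11.1 kcal/mol from the calculation, a gap of 1.7 kcal/mol, inside that rule's margin of 2.8 kcal/mol. The class's rule on this step: -12.8 kcal/mol plus 1.8 kcal/mol gives -11.0 kcal/mol, 0.1 kcal/mol from the computed -11.1 kcal/mol, inside the class's margin of 0.8 kcal/mol; here the class's rule comes nearer.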